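The ring of reacting atoms at the saddle point of `Clc1ccccc1[C:6]#[N+:8][O-:1].COC(=O)[C:2]#[C:3]C(F)(F)F>>COC(=O)[c:2]1[c:6](-c2ccccc2Cl)[n:8][o:1][c:3]1C(F)(F)F` has five members: C6, N8, O1, C3 and C2. One reactant is a nitrile oxide. C6 carries an ortho-chlorophenyl group and is joined to N8 by a triple bond, N8 bears a formal positive charge, and O1, bound to N8 by a single bond, bears a formal negative charge. The other reactant is an alkyne. C2 carries the methyl ester group and C3 carries the trifluoromethyl group, and these two carbons share the triple bond. The chain of C6, N8 and O1 offers two ends, and the alkyne offers two carbons, so joining end to end closes a ring. The drawn product pairs them in one particular way: C6 is bonded to C2, the carbon bearing the ester group, and O1 is bonded to C3, the carbon bearing the trifluoromethyl group. Read round from O1, the product ring runs through N8, C6, C2 and C3 and back to O1, a five-membered isoxazole ring with nitrogen and oxygen adjacent. Each substituent stays on the atom that carried it in the reactants: the chlorophenyl group on C6, the ester group on C2, the trifluoromethyl group on C3. No atom is lost and no hydrogen moves, so the product contains every atom of both reactants. Drawn with localised bonds, the product has a double bond between C6 and N8 and another between C2 and C3, and the formal charges of the nitrile oxide are gone. Two new bonds therefore arise in the same step, one at each end of the alkyne. How high is the barrier to this ring closure?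

Each number in a solvent rests on single points at the gas-phase geometries, in electronic energy at B3LYP-D3(BJ)/def2-SVP, and is set against the gas phase; the barrier is counted from the complex of the two partners; up to 0.5 kcal/mol counts as about the same. For this saddle point the calculation gives a barrier of 13.2 kcal/mol in the gas phase. In the conductor-like model acetonitrile lowers the barrier by 0.2 kcal/mol and toluene lowers it by 0.1 kcal/mol: both count as about the same as in the gas phase. In SMD acetonitrile raises the barrier by 0.2 kcal/mol and toluene raises it by 0.5 kcal/mol: both count as about the same as in the gas phase. Between the conductor-like model and SMD the barrier differs most for toluene: by 0.6 kcal/mol, SMD's being the higher. Charges are IAO charges. The labelled atoms are C6, N8 and O1 of the nitrile oxide and C2 and C3 of the alkyne: C6-C2 and O1-C3 are the new bonds, C6-N8 drops to a double bond, C2-C3 drops to a double bond, and N8-O1 is drawn as a single bond on both sides. The labelled atoms bear about as much charge, whatever its sign, at the transition state as at the reactant end of the path. In every 100 steps computed alike whose labelled atoms bear about as much charge, signs aside, at the transition state, acetonitrile in the conductor-like model lowers the barrier in 51, raises it in 16 and leaves it about the same in 33: this step belongs to the 33 with about the same barrier; in SMD acetonitrile leaves this step's barrier about the same.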